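The difluoromethyl member: `CCC/[C:6](C)=[S+:7]/[O-:8].FC(F)[C:2]#[CH:3]>>CCC[C@@:6]1(C)[S:7][O:8][C:2](C(F)F)=[CH:3]1`

The trifluoromethyl member: `CCC/[C:6](C)=[S+:7]/[O-:8].FC(F)(F)[C:2]#[CH:3]>>CCC[C@:6]1(C)[S:7][O:8][C:2](C(F)(F)F)=[CH:3]1`

Taken from left to right as drawn, the one reaction is a 1,3-dipolar cycloaddition of a sulfine (a thiocarbonyl oxide) to an alkyne and so is the other.

One change between the two drawings: the difluoromethyl member carries a difluoromethyl group on C2, the trifluoromethyl member a trifluoromethyl group. That is one hydrogen of the group swapped for fluorine. Left-hand side, both members: two molecules. One is the sulfine, with C6 double-bonded to S7, a formal plus on S7, a formal minus on O8, and methyl and propyl on C6. The other is the terminal alkyne, C2 triple-bonded to C3, with hydrogen on C3 and the varied group on C2. Right-hand side, both members: one molecule, a five-membered ring running C6, S7, O8, C2, C3. Two bonds are new in it: C6-C3 forms and O8-C2 forms. C6-S7 drops to a single bond. C3-C2 is drawn triple on the left and double on the right. The formal charges on S7 and O8 are gone. The varied group sits directly on C2, an atom whose bonds change: on the left on the alkyne carbon, on the right on the ring carbon bonded to O8 and C3. The fluorines stand on the group's own carbon, next to C2, and that carbon has no bond that changes.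

Either member's reaction energy is a difference between the separate, relaxed molecules of the two sides: right-hand side less left-hand side; the four numbers rest on the structures optimised in the gas phase; reaction energies are ranked with their signs, the more negative being the lower, and not ranked at 1.0 kcal/mol or less apart; what is compared throughout is the electronic reaction energy at B3LYP-D3(BJ)/def2-SVP. Taken in the gas phase, the reaction energy is -63.3 kcal/mol in the difluoromethyl member's case and -63.7 kcal/mol in the trifluoromethyl member's: too close to call, the difference being 0.4 kcal/mol. In a conductor-like polarizable continuum model of acetonitrile the difluoromethyl member shows a reaction energy of -57.9 kcal/mol, the trifluoromethyl member one of -59.0 kcal/mol; the trifluoromethyl member's reaction energy is the lower of the two, by 1.1 kcal/mol. Run the trifluoromethyl member's reaction forwards and the difluoromethyl member's backwards, on paper: the energy of that exchange is the trifluoromethyl member's reaction energy less the difluoromethyl member's. The difluoromethyl member's reaction energy shifts by +5.4 kcal/mol between the gas phase and the conductor-like model of acetonitrile; the trifluoromethyl member's shifts by +4.7 kcal/mol: the difference goes from -0.4 kcal/mol to -1.1 kcal/mol, a change of 0.7 kcal/mol. Within the class (566 counted pairs from 461 reactions), the median sizes are 4.7 kcal/mol for the shift of a reaction energy and 0.5 kcal/mol for the change of a difference; in eight pairs out of ten the change stays at 1.0 kcal/mol or less; 435 pairs can be ranked in the gas phase, and in the conductor-like model of acetonitrile the ranking is unchanged in 411, reversed in 1 and lost, as too close, in 23; this pair was itself counted. For one more pair from the class, the difference in the gas phase serves as the estimate in the conductor-like model of acetonitrile, to within 1.0 kcal/mol eight times out of ten; the ranking is kept in 411 of 435 ranked pairs; single reaction energies are shifted at least twice as much, 4.7 kcal/mol against 0.5 kcal/mol in the median; what is measured is the change of medium, not the error of the continuum model. This pair's own difference changes by 0.7 kcal/mol between the two settings, within the rule's 1.0 kcal/mol; no ranking can be given in the gas phase; in the conductor-like model of acetonitrile the trifluoromethyl member is the lower.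

How often such an estimate holds was counted on some computed cases of the class; for further cases it may hold less often.

The def2-SVP basis is too small for the bonds of oxidised sulfur. With the geometries unchanged, a better level, ωB97M-V/def2-TZVP, gives gas-phase reaction energies of -51.8 kcal/mol for the difluoromethyl member and -52.7 kcal/mol for the trifluoromethyl member.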